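`N/[N:2]=[C:4](\O)[NH:1][CH:5]=O`

Notes to self, formyl shift. The ring in which the bonds change has four atoms at the saddle point: N1, C4, N2 and C5. Start from the reactant `N/[N:2]=[C:4](\O)[NH:1][CH:5]=O`. C4 is the central carbon: it carries the hydroxyl group, a double bond to N2 and a single bond to N1. N2 also holds the terminal amino group. N1 carries a hydrogen and the formyl carbon C5. In the product `[H]/[N:1]=[C:4](\O)[N:2](N)[CH:5]=O` the formyl group stands on N2, and N1 keeps only its hydrogen and C4.

Reading the two drawings side by side gives the bookkeeping. C5-N2 forms. N1-C5 breaks. N1-C4 rises to a double bond. C4-N2 drops to a single bond. C5 moves from one nitrogen of C4 to the other, and the double bond at C4 changes sides. The carbonyl oxygen on C5, the hydroxyl group and the amino group are spectators in the drawn structures.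

The geometries of the saddle point and of the minima on both sides come from B3LYP-D3(BJ)/def2-SVP; every other level is a single point on those structures. Convention for these notes: unless something else is named, an energy here is an electronic energy at B3LYP-D3(BJ)/def2-SVP in the gas phase, and a barrier is counted from the minimum at the reactant end of the path.

How high is the climb for passing C5 across this ring, and where does the product end lie against the reactant end? For the climb the geometry's own level has a 49.6 kcal/mol barrier in electronic energy above the minimum at the reactant end of the path at B3LYP-D3(BJ)/def2-SVP in the gas phase. For the two ends I get a reaction energy in electronic energy between the minima at the two ends of the path at B3LYP-D3(BJ)/def2-SVP in the gas phase that comes to 9.9 kcal/mol.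

What do the other two levels say on the same structures? The second level yields a 47.9 kcal/mol barrier in electronic energy above the minimum at the reactant end of the path at M06-2X/def2-TZVP//B3LYP-D3(BJ)/def2-SVP in the gas phase. As a shift, set against B3LYP-D3(BJ)/def2-SVP, M06-2X/def2-TZVP//B3LYP-D3(BJ)/def2-SVP lowers the barrier, counted from the minimum at the reactant end of the path, by 1.7 kcal/mol, both in electronic energy in the gas phase. Its value for the ends is a reaction energy in electronic energy between the minima at the two ends of the path at M06-2X/def2-TZVP//B3LYP-D3(BJ)/def2-SVP in the gas phase that comes to 7.3 kcal/mol.

The third level has a 46.2 kcal/mol barrier in electronic energy above the minimum at the reactant end of the path at ωB97M-V/def2-TZVP//B3LYP-D3(BJ)/def2-SVP in the gas phase. For the ends it comes with a reaction energy in electronic energy between the minima at the two ends of the path at ωB97M-V/def2-TZVP//B3LYP-D3(BJ)/def2-SVP in the gas phase that comes to 7.0 kcal/mol. As for its shift, set against B3LYP-D3(BJ)/def2-SVP, ωB97M-V/def2-TZVP//B3LYP-D3(BJ)/def2-SVP lowers the barrier, counted from the minimum at the reactant end of the path, by 3.4 kcal/mol, both in electronic energy in the gas phase.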